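A sulfonyl group bonded straight to an azide: that would be the forecaster's first thought on seeing these structures. I put the reaction down as drawn: `CS(=O)(=O)[N:5]=[N+:4]=[N-:7].Fc1ccc([C:2]#[CH:8])cc1>>CS(=O)(=O)[n:5]1[n:4][n:7][cH:8][c:2]1-c1ccc(F)cc1`. As drawn, from left to right, this step is a 1,3-dipolar cycloaddition of an azide to an alkyne. Partner A is `CS(=O)(=O)[N:5]=[N+:4]=[N-:7]`, which bears N4, N5 and N7, and partner B is `[CH:8]#[C:2]c1ccc(F)cc1`, which bears C2 and C8.

I read off the atoms. N5 carries the sulfonyl group, and N7 is the open end of the azide. C2 carries the fluorophenyl ring, and C8 carries the hydrogen. Two bonds form, N5-C2 and N7-C8, and a five-membered ring closes. That much is plain from the drawing.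

Now I follow the forecaster, one step at a time. The forecaster reasoned that the sulfonyl group should pull electron density out of the azide. That should lower the vacant orbital of the azide and make N7 electrophilic. The filled orbital of the alkyne should then feed that vacant orbital. The forecaster assumed that this filled orbital has its larger lobe on C8. It concluded that the match at N7-C8 should be the better one. N5-C2 would join the two less matched ends, and the forecaster expected the aryl ring and the sulfonyl group to resist that closure from the same side of the forming ring. So the forecaster expected N7-C8 to be the shorter contact and N5-C2 to stay stretched beyond it.

The barrier comes next. The forecaster reasoned that an electron-poor azide should have a barrier below that of a simple alkyl or aryl azide. It argued that this orientation of the ring should pay a penalty on top. From those two effects it inferred one firm figure for the barrier. The forecaster also reasoned that a strongly exothermic ring closure should reach its transition state early. Both new distances should then stay long against the final ring bonds.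

I leave the forecast there and open the calculation. I start with the geometry of the saddle point. The optimised structure has an N5-C2 distance of 2.32 Å at the transition state. The forecast of 2.35 Å for N5-C2 came out 0.03 Å too long, which counts as a hit.

Now I take the other new bond. The computed saddle point has an N7-C8 distance of 2.03 Å. The forecast of 2.15 Å for N7-C8 came out 0.12 Å too long, which counts as a hit.

Where do these contacts end? The finished ring has an N5-C2 distance of 1.38 Å at the product end of the path and an N7-C8 distance of 1.36 Å.

Distances alone are a weak ruler, so I want a second one. I need a measure for the bonds: by bond order is meant the Wiberg bond order in the IAO basis, by charge the IAO charge, at B3LYP-D3(BJ)/def2-SVP. The saddle point carries N5-C2 with a bond order of 0.21 at the transition state and N7-C8 with a bond order of 0.38. The two old bonds stand beside them, with N4-N7 with a bond order of 2.09 and C2-C8 with a bond order of 2.45. N5-C2 has made 17% of its change in bond order, and N7-C8 has made 28% of its change in bond order. The two forming bonds have made 23% of their change in bond order on average. The blind forecast that the transition state would be early holds: the saddle point is early.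

Which way does charge run between the two molecules? Partner A has taken up 0.10 e of charge at the transition state, and partner B has given up 0.10 e of charge at the transition state.

I check the frontier orbitals next. I note the HOMO of partner B at -6.5 eV at B3LYP-D3(BJ)/def2-SVP and the LUMO of partner A at -2.1 eV at B3LYP-D3(BJ)/def2-SVP. The gap from the HOMO of partner A to the LUMO of partner B at B3LYP-D3(BJ)/def2-SVP, 7.1 eV, is larger than the gap from the HOMO of partner B to the LUMO of partner A at B3LYP-D3(BJ)/def2-SVP, 4.5 eV.

That leaves the energy, and I need the convention before any figure. What follows is electronic energy at ωB97M-V/def2-TZVP on geometries from B3LYP-D3(BJ)/def2-SVP in the gas phase wherever nothing else is named, with each barrier counted from the separated molecules.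

Reshaping the molecules comes at a price. The calculation needs 23.1 kcal/mol of electronic energy to distort partner A into its transition-state shape at B3LYP-D3(BJ)/def2-SVP in the gas phase. For the other partner it needs 8.4 kcal/mol of electronic energy to distort partner B into its transition-state shape at B3LYP-D3(BJ)/def2-SVP in the gas phase. Against that stands an electronic interaction energy of -19.1 kcal/mol between the two distorted partners at the transition state at B3LYP-D3(BJ)/def2-SVP in the gas phase.

I look at the two ends of the step. Between them lies a reaction energy of -63.5 kcal/mol in electronic energy between the separate, relaxed molecules of the two sides at ωB97M-V/def2-TZVP//B3LYP-D3(BJ)/def2-SVP in the gas phase.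

How high is the pass itself? One figure is a 12.3 kcal/mol barrier in electronic energy above the separated molecules at B3LYP-D3(BJ)/def2-SVP in the gas phase. The figure I commit to is a 20.3 kcal/mol barrier in electronic energy above the separated molecules at ωB97M-V/def2-TZVP//B3LYP-D3(BJ)/def2-SVP in the gas phase. The blind forecast of 23.0 kcal/mol for the barrier in electronic energy above the separated molecules at ωB97M-V/def2-TZVP//B3LYP-D3(BJ)/def2-SVP in the gas phase came out 2.7 kcal/mol too high.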